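The trifluoromethyl member: `CC/[CH:2]=[N+:4](/C)[O-:5].FC(F)(F)C[C:3]#[CH:8]>>CC[C@H:2]1[N:4](C)[O:5][C:3](CC(F)(F)F)=[CH:8]1`. The difluoromethyl member: `CC/[CH:2]=[N+:4](/C)[O-:5].FC(F)C[C:3]#[CH:8]>>CC[C@H:2]1[N:4](C)[O:5][C:3](CC(F)F)=[CH:8]1`. Each of the two reactions drawn here, read from left to right, is a 1,3-dipolar cycloaddition of a nitrone to an alkyne.

The single change between the two structures lies in the side chain of the alkyne: the trifluoromethyl member ends in a trifluoromethyl group, and the difluoromethyl member ends in a difluoromethyl group, with a hydrogen in place of the third fluorine. The nitrone is the same in both. C2 bears an ethyl group and a hydrogen and is double-bonded to N4; N4 bears a methyl group and a formal positive charge; O5, bonded to N4, bears a formal negative charge. Each alkyne has a terminal carbon, C8, triple-bonded to C3, and C3 bears a methylene group. The changed group is attached to that methylene carbon, so it stands on no reacting atom and next to none: one carbon lies between it and C3. Two bonds form: C2-C8 closes between the nitrone carbon and the terminal alkyne carbon, and O5-C3 closes between the nitrone oxygen and the internal alkyne carbon. C2-N4 drops to a single bond, and C8-C3 drops to a double bond. The products are `CC[C@@H]1C=C(CC(F)(F)F)ON1C` for the trifluoromethyl member and `CC[C@@H]1C=C(CC(F)F)ON1C` for the difluoromethyl member, each with a five-membered ring holding adjacent nitrogen and oxygen atoms.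

Which barrier is the lower is said only for gaps over 1.0 kcal/mol; the barriers are given at B3LYP-D3(BJ)/def2-SVP, in the gas phase, all of them; the geometries come from B3LYP-D3(BJ)/def2-SVP for both kinds of energy, the harmonic frequencies from the same level; a barrier means, for both members, the height above the separated molecules; zero-point-corrected means that the zero-point energy of the harmonic vibrations is added to the electronic energy. In electronic energy the calculation gives 7.0 kcal/mol for the trifluoromethyl member and 5.8 kcal/mol for the difluoromethyl member; the difluoromethyl member's is the lower by 1.2 kcal/mol. In the zero-point-corrected energy the barrier is 7.8 kcal/mol for the trifluoromethyl member and 6.8 kcal/mol for the difluoromethyl member, a gap of 1.0 kcal/mol: too close to call. With the change of the kind of energy the trifluoromethyl member's barrier moves by +0.8 kcal/mol and the difluoromethyl member's by +1.0 kcal/mol; the gap between the two, counted as the difluoromethyl member's barrier less the trifluoromethyl member's, changes from -1.2 kcal/mol to -1.0 kcal/mol, by 0.2 kcal/mol. Among 266 counted pairs that 274 reactions of the class form, by size, the median move is 1.2 kcal/mol for a barrier and 0.1 kcal/mol for a gap, and eight gaps of ten move by 0.3 kcal/mol or less; counted over the 183 pairs whose gap is called in electronic energy: the same order in the zero-point-corrected energy in 178, the other order in none, too close to call in 5; this pair is one of those counted. Should a further pair of this class come up, carry the gap over from electronic energy to the zero-point-corrected energy unchanged and allow 0.3 kcal/mol, which covers eight cases of ten; a barrier by itself moves by 1.2 kcal/mol in the median, at least twice as far as a gap (0.1 kcal/mol); the 0.3 kcal/mol comes from the spread of the gaps' moves and says nothing of the error of the harmonic treatment. The gap of this pair moves by 0.2 kcal/mol, which lies within the 0.3 kcal/mol that covers eight cases of ten; the difluoromethyl member has the lower barrier in electronic energy; in the zero-point-corrected energy the two are too close to call.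

How often such an estimate holds was counted on some computed cases of the class; for further cases it may hold less often.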